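`CO[C@@:7]12[CH:4]=[CH:3][C@@H:2]([O:8][C:6]1=O)[C:10](C(F)(F)F)=[CH:5]2>>CO[c:7]1[cH:4][cH:3][cH:2][c:10](C(F)(F)F)[cH:5]1.O=[C:6]=[O:8]`

`CO[C@:7]12[CH:4]=[CH:3][C@H:2]([O:8][C:6]1=O)[C:10](c1cccs1)=[CH:5]2>>CO[c:7]1[cH:4][cH:3][cH:2][c:10](-c2cccs2)[cH:5]1.O=[C:6]=[O:8]`

Each of the two reactions drawn here, read from left to right, is a retro-Diels-Alder loss of carbon dioxide from the bicyclic adduct of a 2-pyrone and an alkyne.

The only difference between the two is the group on C10: a trifluoromethyl group in the trifluoromethyl member, a 2-thienyl group in the 2-thienyl member. Everything else in these notes goes for both reactions. The reactant is a bicycle with two bridgeheads and three bridges of two atoms each. The bridgeheads are C7, which carries the methoxy group, and C2, which carries a hydrogen. Bridge one is C4-C3, drawn double. Bridge two is C5-C10, also drawn double. Bridge three is the lactone: C6 is the carbonyl carbon, bonded to C7, and O8 is the ring oxygen, bonded to C2.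

Two bonds break: C7-C6 and C2-O8. No new bond forms between atoms that aren't already joined. O8-C6 rises to a double bond, and with the carbonyl oxygen on C6 this gives carbon dioxide, one of the two products. The carbons left behind, C7, C4, C3, C2, C10 and C5, make up the benzene ring of the other product. C7-C4, C7-C5, C3-C2 and C2-C10 gain double-bond character, while C4-C3 and C5-C10, drawn double in the reactant, become ring bonds of the benzene.

Position of the changed group: C10 neither gains nor loses a bond, but it is bonded directly to C2, which loses O8. It is two bonds from C7, through C5. In the benzene product, C5 stands between the methoxy carbon C7 and the substituted carbon C10.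

A gap is called only where it is larger than 1.0 kcal/mol; one set of geometries, from B3LYP-D3(BJ)/def2-SVP, serves both levels; every barrier below is an electronic energy in the gas phase; a barrier means, for both members, the height above the reactant at its lowest located minimum.

At B3LYP-D3(BJ)/def2-SVP the barrier is 12.6 kcal/mol for the trifluoromethyl member and 13.8 kcal/mol for the 2-thienyl member; the gap is 1.2 kcal/mol, and the lower barrier is the trifluoromethyl member's.

At ωB97M-V/def2-TZVP the calculation gives 17.5 kcal/mol for the trifluoromethyl member and 18.5 kcal/mol for the 2-thienyl member; with 1.0 kcal/mol between the two, the barriers are too close to call.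

Set against B3LYP-D3(BJ)/def2-SVP, ωB97M-V/def2-TZVP moves the trifluoromethyl member's barrier by +4.9 kcal/mol and the 2-thienyl member's by +4.7 kcal/mol: the gap (the 2-thienyl member's barrier less the trifluoromethyl member's) goes from +1.2 kcal/mol to +1.0 kcal/mol and so moves by 0.2 kcal/mol.

Across 329 counted pairs of 247 reactions in this class, a gap moves by 0.2 kcal/mol in the median where a barrier moves by 4.9 kcal/mol (sizes alone), and by 0.4 kcal/mol or less in eight pairs of ten; taken over the 129 pairs whose gap is called at B3LYP-D3(BJ)/def2-SVP: the same order at ωB97M-V/def2-TZVP in 118, the other order in none, too close to call in 11; the class's count takes in this pair too.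

Turning to a further pair of the class, the gap at ωB97M-V/def2-TZVP is estimated as the gap at B3LYP-D3(BJ)/def2-SVP, plus or minus 0.4 kcal/mol in eight cases of ten; the barriers themselves move at least twice as far: 4.9 kcal/mol in the median against 0.2 kcal/mol; how true either level is lies outside these numbers.

The gap of this pair moves by 0.2 kcal/mol, which lies within the 0.4 kcal/mol that covers eight cases of ten; and the order that is called at B3LYP-D3(BJ)/def2-SVP cannot be called at ωB97M-V/def2-TZVP.

How often such an estimate holds was counted on some computed cases of the class; for further cases it may hold less often.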